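Let us begin with what stands on the board. One partner is `[N-:2]=[N+:6]=[O:7]`, a chain of three atoms with N6 in the middle. N6 bears the formal plus charge, N2 at one end bears the formal minus charge, and O7 at the other end is doubly bound to N6. Neither end of the chain carries a group. The other partner is `CN(C)C(=O)[CH:1]=[CH2:8]`. Its double bond joins C1 and C8. C1 carries the dimethylamide group and one hydrogen, and C8 is a bare methylene end with two hydrogens.

Each end of the chain can meet each end of the double bond, and that gives us a fork. Two bonds form on each path. On one, drawn as `[N-:2]=[N+:6]=[O:7].CN(C)C(=O)[CH:1]=[CH2:8]>>CN(C)C(=O)[C@H:1]1[O:7][N:6]=[N:2][CH2:8]1`, O7-C1 forms and N2-C8 forms. We call this the path with the substituted carbon at oxygen, and it leads to `CN(C)C(=O)[C@@H]1CN=NO1`. On the other, drawn as `[N-:2]=[N+:6]=[O:7].CN(C)C(=O)[CH:1]=[CH2:8]>>CN(C)C(=O)[C@@H:1]1[N:2]=[N:6][O:7][CH2:8]1`, O7-C8 forms and N2-C1 forms. This is the path with the substituted carbon at nitrogen, and it leads to `CN(C)C(=O)[C@H:1]1[CH2:8][O:7][N:6]=[N:2]1`. Each product is a ring of five atoms, and in each C1-C8 and N6-O7 drop to single bonds.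

Which way should the termini pair up? The forecaster reasoned that C8 would carry the larger orbital coefficient on the double bond. It thought that N2 would be the more nucleophilic end of the chain, which is probably mistaken, since in nitrous oxide that end is usually taken to be the oxygen. On the path with the substituted carbon at oxygen, N2 should reach for C8 and O7 should close onto C1. The forecaster argued that the carbonyl next to C1 would delocalize a developing charge there. From its premise about N2, it judged that the rival pairing would suit neither end of the chain. The forecaster expected that the path with the substituted carbon at oxygen would have the lower barrier.

The level is ωB97M-V/def2-TZVP//B3LYP-D3(BJ)/def2-SVP in the gas phase, the energies are given in electronic energy and a barrier is counted from the separated molecules, unless something else is named. As to the two barriers, the blind forecast that the substituted carbon at oxygen path would have the lower barrier does not hold: the barrier in electronic energy above the separated molecules at ωB97M-V/def2-TZVP//B3LYP-D3(BJ)/def2-SVP in the gas phase on the substituted carbon at nitrogen path, 26.0 kcal/mol, and that on the substituted carbon at oxygen path, 26.7 kcal/mol, are about the same.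

Now we walk up to each saddle point and look at the atoms. By bond order is meant the Wiberg bond order in the IAO basis, by charge the IAO charge, at B3LYP-D3(BJ)/def2-SVP. On both paths the reacting atoms form a ring of five atoms, and the amide carbonyl group is s-cis to the reacting C1-C8 double bond. We take the new bonds one path at a time. O7-C1 stands at 33% of its change in bond order at the transition state of the substituted carbon at oxygen path, and N2-C8 stands at 49% of its change in bond order. The same question goes to the rival path. O7-C8 stands at 41% of its change in bond order at the transition state of the substituted carbon at nitrogen path, and N2-C1 stands at 42% of its change in bond order. Where does that put the saddle points along the way? The transition state is central in both paths.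

What sets the two structures apart? We ask the ends of the chain. At the oxygen end, the charge on O7 at the transition state of the substituted carbon at nitrogen path, -0.26 e, is more positive than that at the transition state of the substituted carbon at oxygen path, -0.29 e. At the nitrogen end, the charge on N2 at the transition state of the substituted carbon at oxygen path, -0.14 e, is more positive than that at the transition state of the substituted carbon at nitrogen path, -0.17 e. The two carbons of the double bond show C1 with a charge of -0.13 e at the transition state of the substituted carbon at oxygen path beside C8 with a charge of -0.24 e. The rival path has C1 with a charge of -0.19 e at the transition state of the substituted carbon at nitrogen path beside C8 with a charge of -0.18 e.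

Now we set the two barriers side by side. The barrier in electronic energy above the separated molecules at ωB97M-V/def2-TZVP//B3LYP-D3(BJ)/def2-SVP in the gas phase of the substituted carbon at oxygen path and that of the substituted carbon at nitrogen path lie 0.7 kcal/mol apart, which counts as about the same. In the calculation, the substituted carbon at nitrogen path and the substituted carbon at oxygen path lie too close to name a winner. Turning to the products, the reaction energy in electronic energy between the separate, relaxed molecules of the two sides at ωB97M-V/def2-TZVP//B3LYP-D3(BJ)/def2-SVP in the gas phase on the substituted carbon at nitrogen path, -11.7 kcal/mol, and that on the substituted carbon at oxygen path, -12.6 kcal/mol, are about the same. One last look at the barriers remains, and the barrier in electronic energy above the separated molecules at B3LYP-D3(BJ)/def2-SVP in the gas phase on the substituted carbon at nitrogen path, 21.1 kcal/mol, and that on the substituted carbon at oxygen path, 21.1 kcal/mol, are about the same.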